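We begin with the bonds that change, on this drawing of a ketone and an iridium complex: `C[C:5](C[C@H](c1ccccc1)c1cc2ccccc2oc1=O)=[O:1].[IrH+:3]<-1<-2<-3<-4<-5([O:2]CC[NH:7]5C)<-[c]5([c]4(C)[c]1([c]2([c-]53C)C)C)C>>C[C@@H:5](C[C@H](c1ccccc1)c1cc2ccccc2oc1=O)[OH:1].[Ir+:3]1<-2<-3<-4<-5(<-[c]6([c]5(C)[c]2(C)[c]4(C)[c-]36C)C)[O:2]CC[N:7]1C`. In the drawing C5-H3 and O1-H7 form, and Ir3-H3 and N7-H7 break. What happens here is the reduction of a carbonyl group by an iridium hydride and the amine bound beside it. An arrow shows a ligand atom that lends electrons to the metal, and neighbouring carbons with arrows are held side-on as one unit. At the start Ir3 bears pentamethylcyclopentadienyl and an amino alkoxide. On the board, Ir3 carries H3, N7 carries H7 and a methyl group, and an ethylene chain joins N7 to O2. The charges drawn on the metal and on its ring cancel, and the complex is neutral. This is a single step of the cycle, from a complex treated as formed. C5 carries O1, a methyl group and a chain that ends in a carbon bearing phenyl and coumarin groups. The source of energies and structures is OrbMol v2, a neural network potential. The two molecules lie together as a single complex at the start and at the end.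

The forecaster was given the drawing, the kind of step, the method and a note on the starting form, but no number. The forecaster read the metal as electron-rich, with the ring and O2 pushing density onto iridium, H3 strongly hydridic, and H7 acidified by coordination of N7 and the only proton on offer. It pictured a concerted but asynchronous transfer through a ring outside the metal's coordination sphere, the hydride ahead and the proton following as charge built on O1. It judged the plain alkyl ketone a poor acceptor, and it reasoned that the distant coumarin offered contact without conjugation. A hydrogen-bonded encounter complex between H7 and O1 seemed the likely start, with preorganisation keeping the climb modest. For the overall energy it weighed the carbonyl pi bond, traded for new bonds to hydrogen, against a metal left short of electrons, partly rescued by N7 and O2 and by a hydrogen bond from the new alcohol. The forecaster reasoned that a slightly uphill step with a poor acceptor pointed to a fairly central saddle point, with Ir3-H3 stretched only a little.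

We follow H3 first. In the reactant form Ir3-H3 is 1.60 Å, at the saddle point 1.93 Å. On Ir3-H3 at the transition state the forecaster named 1.73 Å, which is 0.20 Å too short. C5-H3 runs from 1.23 Å in the transition state to 1.10 Å in the product form. The forecast of 1.55 Å for C5-H3 in the transition state lay 0.32 Å too long. We follow H7 next. In the reactant form N7-H7 is 1.02 Å, at the saddle point 1.18 Å. At the saddle point the hydride lies nearer to carbon than to the metal but still bridges both, and the proton is on the move. No length is given for O1-H7 at the saddle point, where the method is less certain. O1-H7 is 0.97 Å in the product form. Now we write down the atoms around the carbonyl and the metal. At the saddle point O1-C5 stands at 1.33 Å; it is 1.21 Å in the reactant form and 1.43 Å in the product form. Ir3-N7 is 2.16 Å in the reactant form, 2.11 Å in the transition structure and 1.93 Å in the product form. Ir3-O2 moves from 2.06 Å in the reactant form to 2.02 Å at the saddle point and to 1.99 Å in the product form. We finish the geometry with the angles. At the transition state the angle Ir3-H3-C5 comes to 143°. At the saddle point the angle N7-H7-O1 comes to 167°.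

OrbMol v2 approximates ωB97M-V/def2-TZVPD, and a small network trained at this level on like steps corrected its electronic energies. Zero-point energy is missing from the electronic energies, while a hydrogen moves in this step. Gas-phase electronic energy is meant, measured from the starting form. The path passes through a saddle point 22.0 kcal/mol above the start. A single conformer and arrangement of the partners was followed, and a lower one may exist. For the barrier the guess stood at 10.0 kcal/mol, 12.0 kcal/mol too low. Counted from the start, the final form is 5.5 kcal/mol higher. The forecast of 3.0 kcal/mol for end minus start ended up 2.5 kcal/mol too low. From the final form we read a return barrier of 16.5 kcal/mol.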